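In `C[C:6](C/[C:1](N)=[CH:7]/O)=[O:8]>>C[C@:6]12C[C@@:1]1(N)[C@H:7](O)[O:8]2` the groups on the reacting atoms read straight off the drawing: C1 carries an amino group, C7 a hydroxyl group and a hydrogen, C6 a methyl group and the carbonyl oxygen O8, and one methylene carbon links C6 to C1. What changes in this step is this: a carbon-carbon bond forms, a carbon-oxygen bond forms, a carbon-carbon double bond becomes a single bond and a carbon-oxygen double bond becomes a single bond; the class of this step holds steps that start from one molecule, taken from a public data set and computed anew, that share one pattern of such changes with it. Membership goes by the changing bonds and by which of them share an atom, not by what else the molecule bears; the largest member has 9 non-hydrogen atoms. The reactant is an open chain of five carbons: a ketone at C6 and, one methylene along, a carbon-carbon double bond C1-C7 that makes it both an enol and an enamine. As drawn, O8 and C7 stand unbonded, and so do C6 and C1. The new bonds are C6-C1 and C7-O8. C1-C7 drops to a single bond and C6-O8 drops to a single bond. The product `C[C@:6]12C[C@@:1]1(N)[C@H:7](O)[O:8]2` is bicyclic: C6-C1 closes a three-membered carbocycle through the methylene carbon, C7-O8 closes a four-membered ring of C6, C1, C7 and O8, and both rings share C6-C1. C6 now bears O8 as a ring ether oxygen along with its methyl group, C1 bears its amino group at the ring fusion, and C7 is a hemiacetal carbon with hydroxyl, hydrogen and O8. Both barriers are electronic energies in the gas phase, counted from the minimum at the reactant end of the path, on geometries from B3LYP-D3(BJ)/def2-SVP. From B3LYP-D3(BJ)/def2-SVP to ωB97M-V/def2-TZVP this step's barrier goes from 62.2 kcal/mol to 61.3 kcal/mol: by -0.9 kcal/mol. For that change the class's median is -2.7 kcal/mol over 118 steps computed alike; eight of ten lie between -4.7 kcal/mol and -1.2 kcal/mol; this step lies over the upper end of that span. For a next step computed alike expect the barrier at ωB97M-V/def2-TZVP within 2.0 kcal/mol of its barrier at B3LYP-D3(BJ)/def2-SVP plus the class's median: the sum lay that near in eight of ten or more of the steps counted. Taken as it is, this step's barrier at B3LYP-D3(BJ)/def2-SVP misses the one at ωB97M-V/def2-TZVP by 0.9 kcal/mol; once the median is added the distance is 1.8 kcal/mol (the sum: 59.5 kcal/mol): within the allowance; for this one step adding the median widens the miss; the allowance is the greater distance from the median to an end of the span, so a step past the end nearer the median may still lie within it. The 118 steps counted include this step.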